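Look at what sits on the reacting atoms in `C[C:3](C)=[N+:6]=[N-:1].C/[CH:5]=[CH:9]\C=O>>C[C:3]1(C)[N:6]=[N:1][C@H:5](C)[C@@H:9]1C=O`. On the left, C3 carries two methyl groups and is joined by a double bond to N6, and N6 goes on to the end nitrogen N1. In the other molecule, C5 and C9 are the two ends of a carbon-carbon double bond: C5 carries a methyl group and C9 carries the aldehyde group. As drawn, from left to right, this step is a 1,3-dipolar cycloaddition of a diazo compound to an alkene. Reading the product, C3-C9 forms and N1-C5 forms, while C3-N6 drops to a single bond and C9-C5 drops to a single bond. The product is a five-membered ring of C3, N6, N1, C5 and C9, with the two methyl groups on C3, the other methyl group on C5 and the aldehyde group on C9.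

At the saddle point of this step the reacting atoms form a ring of five atoms, and the carbonyl group on C9 is s-trans, its oxygen on the side of its bond to C9 away from the double bond C9-C5. That saddle point and the minima on both sides were optimised at B3LYP-D3(BJ)/def2-SVP. Every other level that comes up is a single point on those same structures.

When I plan a reaction, I want two things from a result like this. How high is the barrier at the level of the geometry, and what is the reaction energy? And how far does each number differ with another basis set or another functional?

Unless something else is named, an energy here is an electronic energy at B3LYP-D3(BJ)/def2-SVP in the gas phase and a barrier is counted from the separated molecules. The calculation puts this step at a barrier of 5.0 kcal/mol above the separated molecules, in electronic energy at B3LYP-D3(BJ)/def2-SVP in the gas phase. For the step as a whole it has a reaction energy that comes to -31.0 kcal/mol between the separate, relaxed molecules of the two sides, in electronic energy at B3LYP-D3(BJ)/def2-SVP in the gas phase.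

Next, with the same functional and another basis set, comes B3LYP-D3(BJ)/def2-TZVP. This single point has a barrier of 6.6 kcal/mol above the separated molecules, in electronic energy at B3LYP-D3(BJ)/def2-TZVP//B3LYP-D3(BJ)/def2-SVP in the gas phase. Across the whole step it has a reaction energy that comes to -28.4 kcal/mol between the separate, relaxed molecules of the two sides, in electronic energy at B3LYP-D3(BJ)/def2-TZVP//B3LYP-D3(BJ)/def2-SVP in the gas phase. Going from B3LYP-D3(BJ)/def2-SVP to B3LYP-D3(BJ)/def2-TZVP//B3LYP-D3(BJ)/def2-SVP, in electronic energy in the gas phase, raises the barrier, counted from the separated molecules, by 1.6 kcal/mol.

The other functional comes with two basis sets, M06-2X/6-311+G(d,p) and then M06-2X/def2-TZVP. The calculation on the structures from before now has a barrier of 5.4 kcal/mol above the separated molecules, in electronic energy at M06-2X/6-311+G(d,p)//B3LYP-D3(BJ)/def2-SVP in the gas phase. For the whole step there stands a reaction energy that comes to -40.1 kcal/mol between the separate, relaxed molecules of the two sides, in electronic energy at M06-2X/6-311+G(d,p)//B3LYP-D3(BJ)/def2-SVP in the gas phase. Going from B3LYP-D3(BJ)/def2-SVP to M06-2X/6-311+G(d,p)//B3LYP-D3(BJ)/def2-SVP, in electronic energy in the gas phase, moves the barrier, counted from the separated molecules, by 0.4 kcal/mol: the two values count as about the same.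

The remaining single point closes the series. Here the step carries a barrier of 7.9 kcal/mol above the separated molecules, in electronic energy at M06-2X/def2-TZVP//B3LYP-D3(BJ)/def2-SVP in the gas phase. Its whole course comes with a reaction energy that comes to -36.7 kcal/mol between the separate, relaxed molecules of the two sides, in electronic energy at M06-2X/def2-TZVP//B3LYP-D3(BJ)/def2-SVP in the gas phase. Going from B3LYP-D3(BJ)/def2-SVP to M06-2X/def2-TZVP//B3LYP-D3(BJ)/def2-SVP, in electronic energy in the gas phase, raises the barrier, counted from the separated molecules, by 2.9 kcal/mol.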